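`Clc1ccc(-c2cc[c:5]([N+:1]#[C-:7])cc2)cc1`

At the reacting atoms the drawn structures show a ring carbon, C5, bonded to N1, the nitrogen of an isocyano group whose terminal atom is C7: `Clc1ccc(-c2cc[c:5]([N+:1]#[C-:7])cc2)cc1>>Clc1ccc(-c2cc[c:5]([C:7]#[N:1])cc2)cc1`. As drawn, from left to right, this step is a rearrangement of an isocyanide to a nitrile. The reactant `[C-:7]#[N+:1][c:5]1ccc(-c2ccc(Cl)cc2)cc1` is a biphenyl: two six-membered benzene rings are joined by one carbon-carbon single bond. C5 belongs to one of these rings. It has three neighbours: two ring carbons, each carrying a hydrogen, and N1. The ring carbon para to C5 carries the second ring, and on that second ring the carbon para to the link between the rings carries a chlorine atom. Each ring is thus para-disubstituted, and neither ring bears any further group. Four ring carbons carry no hydrogen, C5 among them, and the other eight ring carbons carry one hydrogen each. The isocyano group consists of two atoms, N1 and C7, joined by a triple bond. N1 links the group to the ring and carries a formal positive charge. C7 carries a formal negative charge and has no other neighbour. One molecule stands on each side of the arrow, with no second reactant drawn, and the two structures are isomers. Two bonds change, both at C5: C5-C7 forms and C5-N1 breaks. The bond that breaks joins a ring carbon to nitrogen, and the bond that forms joins a ring carbon to carbon. The triple bond between N1 and C7 is drawn on both sides of the arrow. The product `[N:1]#[C:7][c:5]1ccc(-c2ccc(Cl)cc2)cc1` has a cyano group on C5: C5 now bears C7, N1 is the terminal atom, and the drawing shows no formal charges. Both barriers count from the reactant at its lowest located minimum, at B3LYP-D3(BJ)/def2-SVP, with geometries and harmonic frequencies of that level, as an ideal gas at 298.15 K and 1 atm; in this class one molecule passes through the saddle point. The Gibbs free energy of activation is the electronic barrier plus the changes in zero-point energy and thermal enthalpy, plus the entropy term, which is minus the temperature times the change in entropy. In electronic energy 42.0 kcal/mol, in free energy 40.2 kcal/mol: this reaction's correction comes to -1.8 kcal/mol. 192 reactions of the class are counted: their median correction is -1.5 kcal/mol, and four of five run from -1.9 kcal/mol to -1.3 kcal/mol; here it lies inside that range. Taking 1.5 kcal/mol off the electronic barrier of each of these reactions gave the one in free energy to within 0.4 kcal/mol in at least four cases in five: the margin to keep. For this reaction the median correction gives 40.5 kcal/mol, the computed barrier 40.2 kcal/mol: a gap of 0.3 kcal/mol, inside the margin.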